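`CO/[CH:8]=[CH:9]/C=O.C[C:3](=[O:1])[O:7][OH:4]`

Start with the bonds, and you will see how much has to happen in this one step. C8-O4 forms and C9-O4 forms, which places the oxygen O4 across the two alkene carbons. O4-O7 breaks, O4-H4 breaks, and H4-O1 forms, which hands the hydrogen to the carbonyl oxygen of the same peracid.

Which molecules are these? The alkene is `CO/[CH:8]=[CH:9]/C=O`, with a methoxy group on C8 and an aldehyde group on C9. The oxygen comes from `C[C:3](=[O:1])[O:7][OH:4]`, where O4 carries H4 and is tied through O7 to the carbon C3. With all labels in place the step is `CO/[CH:8]=[CH:9]/C=O.C[C:3](=[O:1])[O:7][OH:4]>>CO[C@@H:8]1[C@@H:9](C=O)[O:4]1.C[C:3]([OH:1])=[O:7]`. Read the products as drawn. In `CO[C@H:8]1[O:4][C@@H:9]1C=O` the atoms C8, C9 and O4 make up a ring of three atoms. In `C[C:3](=[O:7])[OH:1]` the former H4 stands on O1. In the transition state, the carbonyl group of the aldehyde is s-cis to the reacting C8-C9 double bond.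

Where do the geometries come from? The saddle point and the minima on both sides were optimised at B3LYP-D3(BJ)/def2-SVP in the gas phase. The two remaining levels are single points on those same structures. What is open, then? How high is the barrier at the level of the geometries? What does each change of level do to it? And how does each of them see the reaction energy?

You need a convention to talk about energies at all: energies are given in electronic energy at B3LYP-D3(BJ)/def2-SVP in the gas phase, unless something else is named, and a barrier is counted from the separated molecules.

Take the shifts to begin with, one level at a time. For the former of the two single-point levels, set against B3LYP-D3(BJ)/def2-SVP, M06-2X/def2-TZVP//B3LYP-D3(BJ)/def2-SVP raises the barrier, counted from the separated molecules, by 17.0 kcal/mol, both in electronic energy in the gas phase. For the latter, set against B3LYP-D3(BJ)/def2-SVP, ωB97X-D/def2-TZVP//B3LYP-D3(BJ)/def2-SVP raises the barrier, counted from the separated molecules, by 13.2 kcal/mol, both in electronic energy in the gas phase.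

And the barriers themselves, in that order of levels? In the calculation, the barrier in electronic energy above the separated molecules in the gas phase, always with the saddle point and the minima on both sides as optimised at B3LYP-D3(BJ)/def2-SVP, comes to 14.0 kcal/mol at B3LYP-D3(BJ)/def2-SVP, 31.0 kcal/mol at M06-2X/def2-TZVP and 27.2 kcal/mol at ωB97X-D/def2-TZVP.

Now the two sides of the equation. From the level of the geometries you get a reaction energy in electronic energy between the separate, relaxed molecules of the two sides at B3LYP-D3(BJ)/def2-SVP in the gas phase that comes to -40.1 kcal/mol. The next level yields a reaction energy in electronic energy between the separate, relaxed molecules of the two sides at M06-2X/def2-TZVP//B3LYP-D3(BJ)/def2-SVP in the gas phase that comes to -46.3 kcal/mol. The remaining one returns a reaction energy in electronic energy between the separate, relaxed molecules of the two sides at ωB97X-D/def2-TZVP//B3LYP-D3(BJ)/def2-SVP in the gas phase that comes to -43.8 kcal/mol.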